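`COc1ccc([C@H:7]([CH:8]=[CH2:5])[S:4][C:6]#[N:3])cc1`

How high is the barrier when this thiocyanate rearranges to its isothiocyanate, and how far does that figure differ with its surroundings?

The ring of six atoms in which the bonds change at the saddle point is N3, C6, S4, C7, C8 and C5, labelled in the reaction `COc1ccc([C@H:7]([CH:8]=[CH2:5])[S:4][C:6]#[N:3])cc1>>COc1ccc(/[CH:7]=[CH:8]\[CH2:5][N:3]=[C:6]=[S:4])cc1`. Walk along the reactant atom by atom. C7 is a stereocentre: it carries a hydrogen, the aryl ring with its methoxy group, the vinyl group made of C8 and C5, and S4. S4 is bonded to C6, and C6 is triply bonded to N3, which makes up the cyano group. At one end of the chain stands N3, and at the other end stands C5, the methylene end of the vinyl group. These two end atoms share no bond in the reactant.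

Now read the product in the same way. N3 is bonded to C5, and S4 has become a terminal atom on C6, with the isothiocyanate group hanging from the methylene carbon. C7 has lost its sulfur and its stereocentre, and it is now an alkene carbon that bears the aryl ring and one hydrogen. The product is drawn with the aryl ring and C5 cis across C7-C8.

Each of the bonds along the chain has to change. N3-C5 forms and S4-C7 breaks. C6-S4 rises to a double bond, and C7-C8 rises to a double bond. N3-C6 goes from a triple bond to a double bond, and C8-C5 drops to a single bond. One bond forms, one breaks and four change their order. Nothing enters or leaves, and reactant and product are isomers.

That is the step as the structures give it; the energy comes next.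

No structure was relaxed in a solvent: each number there rests on single points at the gas-phase geometries and is set against the gas phase; energies are electronic, at B3LYP-D3(BJ)/def2-SVP, the barrier counted from the minimum at the reactant end of the path; 0.5 kcal/mol or less counts as about the same.

For this shift the calculation gives a barrier of 15.2 kcal/mol in the gas phase.

In the conductor-like model acetonitrile lowers the barrier by 2.1 kcal/mol and toluene lowers it by 1.1 kcal/mol.

In SMD acetonitrile lowers the barrier by 3.4 kcal/mol and toluene lowers it by 2.2 kcal/mol.

The two continuum models part most for acetonitrile: SMD gives a barrier 1.3 kcal/mol lower than the conductor-like model.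

The ring of the saddle point holds four carbon atoms, C5, C6, C7 and C8, along with N3 and S4.

Charges are IAO charges.

The labelled atoms are N3, C6 and S4 of the thiocyanate group and C7, C8 and C5 of the allyl unit, where N3-C5 forms, S4-C7 breaks, C6-S4 and C7-C8 rise to double bonds, N3-C6 goes from a triple bond to a double bond and C8-C5 drops to a single bond.

At the transition state the labelled atoms bear 0.26 e less charge, signs aside, than at the reactant end of the path.

Of every 100 steps computed alike whose labelled atoms bear over 0.10 e less charge, signs aside, at the transition state, acetonitrile in the conductor-like model lowers the barrier in 31, leaves it about the same in 36 and raises it in 33: this step is one of the 31 with the lower barrier; in SMD acetonitrile lowers this step's barrier. On the same geometries the more reliable ωB97M-V/def2-TZVP gives this step a gas-phase barrier of 26.0 kcal/mol.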